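Notes to self. Reactant end of the path, every bond as drawn in the two partners: the nitrone `CC[N+:1](=[CH2:2])[O-:9]` and the alkene `CCC/[CH:7]=[CH:5]\C`. Read the nitrone off its labels. N1 carries the ethyl group and a formal plus charge; it is double-bonded to the methylene carbon C2 and single-bonded to O9, which carries the formal minus charge. So the chain C2, N1, O9 has a carbon at one end and an oxygen at the other. In the alkene, C7 and C5 share the double bond; C7 carries the propyl group and C5 the methyl group.

The drawn product is `CCC[C@@H:7]1[CH2:2][N:1](CC)[O:9][C@@H:5]1C`. Walk round its ring: C7 to C2, C2 to N1, N1 to O9, O9 to C5, C5 back to C7, five atoms in all, with the ethyl group still on N1. Two new bonds close that ring: C2-C7 forms and O9-C5 forms. In the drawing, C2 goes to the carbon with the propyl group and O9 to the carbon with the methyl group. C2-N1 drops to a single bond, and C7-C5 drops to a single bond. The formal charges on N1 and O9 are gone in the drawn product.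

The step drawn here, read from left to right, is a 1,3-dipolar cycloaddition of a nitrone to an alkene. The transition state in the calculation is the exo one, with the methyl group as reference, and its reacting atoms form a ring of five.

Conventions for these notes: unless the sentence names something else, read every energy as electronic energy at B3LYP-D3(BJ)/def2-SVP in the gas phase and every barrier as measured from the complex of the two partners. Also, the charges are IAO charges and the bond orders are of Wiberg's kind, in the IAO basis.

Now the two pairs of atoms in the new bonds, C2 with C7 and O9 with C5. What separates each pair, and what is the energy, at the opening of the stretch in which the bonds change? 3% of the way along the stretch of the path in which the bonds change, the electronic energy at B3LYP-D3(BJ)/def2-SVP in the gas phase lies 5.7 kcal/mol above the complex of the two partners; C2-C7 measures 2.78 Å (bond order 0.05), O9-C5 measures 2.59 Å (0.05).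

Keep C2, C7, O9 and C5 in view. Where does the transition state lie? The transition state comes at 50% of the stretch of the path in which the bonds change. How high does it stand? The calculation puts it at a barrier of 14.1 kcal/mol above the complex of the two partners, in electronic energy at B3LYP-D3(BJ)/def2-SVP in the gas phase. Beside that stands a barrier of 17.4 kcal/mol above the complex of the two partners, in electronic energy at ωB97M-V/def2-TZVP//B3LYP-D3(BJ)/def2-SVP in the gas phase. How far have the bonds come at that point? Judged by how far the bond changes have come at the transition state, 37% on average (under 40% early, over 60% late), the transition state is early; the per cent of the stretch says where it lies on the way, which is another measure. The path has a single stage.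

Back to C2-C7 and O9-C5 at the transition state. 50% of the way along the stretch of the path in which the bonds change, the electronic energy at B3LYP-D3(BJ)/def2-SVP in the gas phase lies 14.1 kcal/mol above the complex of the two partners; C2-C7 measures 2.17 Å (bond order 0.39), O9-C5 measures 2.17 Å (0.31). The path goes on beyond the point at 50% of that stretch: the energy there is still 38.4 kcal/mol above the minimum at the product end of the path. The step comes to a reaction energy of -24.3 kcal/mol between the minima at the two ends of the path, in electronic energy at B3LYP-D3(BJ)/def2-SVP in the gas phase.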